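`COC(=O)C[N+:9](=[CH2:6])[O-:8].N#CC[C:1]#[CH:2]>>COC(=O)C[N:9]1[CH2:6][C:1](CC#N)=[CH:2][O:8]1`

`COC(=O)C[N+:9](=[CH2:6])[O-:8].FC(F)[C:1]#[CH:2]>>COC(=O)C[N:9]1[CH2:6][C:1](C(F)F)=[CH:2][O:8]1`

The two reactions shown share their class: either one, taken from left to right as drawn, is a 1,3-dipolar cycloaddition of a nitrone to an alkyne.

The cyanomethyl member and the difluoromethyl member start from the same nitrone: a methylene end at C6, joined by a double bond to N9, which also carries O8 and the side chain with the ester group. N9 has a formal plus charge, O8 a formal minus. Its partner on the left-hand side is a terminal alkyne, with C1 triple-bonded to C2 and the hydrogen on C2. The right-hand side is one molecule, a ring of five atoms that reads N9, C6, C1, C2, O8. Two bonds are new there: C6-C1 and O8-C2. C6-N9 drops to a single bond, C1-C2 is now a double bond, and the two formal charges are gone. No connection between atoms is lost. The one group that changes stands on C1: a cyanomethyl group in the cyanomethyl member, a methylene carrying a cyano group, and a difluoromethyl group in the difluoromethyl member, a carbon carrying two fluorines and a hydrogen. On the left-hand side it hangs on the alkyne carbon C1, on the right-hand side on the ring carbon C1, between C6 and C2. On both sides it sits directly on an atom whose bonds change.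

Reactants and products keep their gas-phase structures, and the solvent model is applied to these in a single-point calculation; one definition serves both members: right-hand side less left-hand side, taken between the separate, relaxed molecules of the two sides; neither the kind of energy nor the level changes: each number is an electronic reaction energy at B3LYP-D3(BJ)/def2-SVP; lower means further towards the negative; at 1.0 kcal/mol or less apart, two reaction energies are too close to call.

Taken in the gas phase, the reaction energy is -57.3 kcal/mol in the cyanomethyl member's case and -60.7 kcal/mol in the difluoromethyl member's; the difluoromethyl member's reaction energy is the lower of the two, by 3.4 kcal/mol.

The cyanomethyl member's reaction energy in a conductor-like polarizable continuum model of toluene amounts to -53.6 kcal/mol, the difluoromethyl member's to -57.8 kcal/mol; the difference comes to 4.2 kcal/mol, and the lower value belongs to the difluoromethyl member.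

On paper, the difluoromethyl member's reaction forwards and the cyanomethyl member's backwards add up to an exchange, whose energy is the difluoromethyl member's reaction energy less the cyanomethyl member's.

The shifts from the gas phase to the conductor-like model of toluene are +3.7 kcal/mol (the cyanomethyl member) and +2.9 kcal/mol (the difluoromethyl member); with its sign, the difference is -3.4 kcal/mol before and -4.2 kcal/mol after the change, 0.8 kcal/mol apart.

In this class, where 301 pairs of 307 reactions are counted, a reaction energy shifts by 2.9 kcal/mol in the median, a difference by 0.2 kcal/mol (sizes only); eight in ten differences change by 0.5 kcal/mol at most; 193 pairs can be ranked in the gas phase, and in the conductor-like model of toluene the ranking is unchanged in 183, reversed in none and lost, as too close, in 10; this pair is part of that count.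

Looking ahead to the next pair of this class, the difference in the gas phase serves as the estimate in the conductor-like model of toluene, to within 0.5 kcal/mol eight times out of ten; the ranking is kept in 183 of 193 ranked pairs; single reaction energies are shifted at least twice as much, 2.9 kcal/mol against 0.2 kcal/mol in the median; agreement between the two settings is counted; the accuracy of the continuum model is a separate matter.

For this pair the rule is off by 0.8 kcal/mol, a miss outside the 0.5 kcal/mol that covers eight pairs in ten; and the difluoromethyl member keeps the lower reaction energy from the gas phase to the conductor-like model of toluene.

How often such an estimate holds was counted on some computed cases of the class; for further cases it may hold less often.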